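Question: the imino acid `[H]/N=[C:9]([C:2](=O)[OH:5])/[C:3](C)=[CH:4]\C` can either release carbon dioxide or shift its carboxyl group along the carbon chain; which bonds change on each path, how high is each barrier, and in what do the two transition states differ?

Start with the groups around the reacting atoms. C9 is the imine carbon; it is bonded to the carboxyl carbon C2 and to the alkene carbon C3. C3 bears a methyl group and is double-bonded to C4, which carries a methyl group and one hydrogen. The carboxyl group holds the acidic hydrogen H5 on O5.

Path 1 reads `[H]/N=[C:9]([C:2](=O)[OH:5])/[C:3](C)=[CH:4]\C>>C[CH2:4][C:3](C)=[C:9]=N.O=[C:2]=[O:5]`. H5 leaves O5 and goes to C4: the O5-H5 bond breaks and the C4-H5 bond forms. The C2-C9 bond breaks, giving carbon dioxide and `CCC(C)=C=N`. The reacting atoms form a ring of six atoms at the transition state. Path 2 reads `[H]/N=[C:9]([C:2](=O)O)/[C:3](C)=[CH:4]\C>>C[CH:4]([C:2](=O)O)[C:3](C)=[C:9]=N`. Here the whole carboxyl group moves: the C2-C9 bond breaks and the C2-C4 bond forms, and the product is `C[C:3](=[C:9]=N)[CH:4](C)[C:2](=O)O`. The reacting atoms form a ring of four atoms at the transition state. On both paths C3-C4 drops to a single bond and C9-C3 rises to a double bond; on path 1, C2-O5 also rises to a double bond.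

How far have the bonds come at each saddle point? For what follows, the bond orders are of Wiberg's kind, in the IAO basis, at B3LYP-D3(BJ)/def2-SVP. In the hydrogen transfer, C4-H5 has covered 63% of the way to its product bond order at the transition state of path 1, and O5-H5 has covered 73% of the way to its product bond order. For the bond to the departing carbon dioxide, C2-C9 has covered 33% of the way to its product bond order. As for the sequence, C4-H5 is further along than C2-C9 at the transition state of path 1, and at the transition state of path 1, C2-C9 is less advanced than O5-H5. By the calculation, the three forming and breaking bonds have made 57% of their change in bond order on average at the transition state of path 1.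

In the carboxyl shift, C2-C4 has covered 40% of the way to its product bond order at the transition state of path 2, and C2-C9 has covered 51% of the way to its product bond order. Here the two forming and breaking bonds have made 46% of their change in bond order on average. On the position along the path, the transition state is central in both paths.

How evenly do the bonds change? In the computed bond orders, the synchronicity at the transition state of path 2, 0.88, is larger than that at the transition state of path 1, 0.79.

Now the energies, with the convention stated once: unless something else is named, an energy here is an electronic energy at ωB97M-V/def2-TZVP on geometries from B3LYP-D3(BJ)/def2-SVP in the gas phase, and a barrier is counted from the minimum at the reactant end of the path. How do the two ends of each path compare? The calculation finds that the reaction energy in electronic energy between the minima at the two ends of the path at ωB97M-V/def2-TZVP//B3LYP-D3(BJ)/def2-SVP in the gas phase on path 1, -4.6 kcal/mol, is lower than that on path 2, 8.0 kcal/mol.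

How high are the barriers from the common starting minimum? The answer is that from path 1 to path 2 the barrier in electronic energy above the minimum at the reactant end of the path at ωB97M-V/def2-TZVP//B3LYP-D3(BJ)/def2-SVP in the gas phase goes up by 40.6 kcal/mol, from 44.3 kcal/mol to 84.9 kcal/mol. On the geometry's own level, path 1 has a 38.3 kcal/mol barrier in electronic energy above the minimum at the reactant end of the path at B3LYP-D3(BJ)/def2-SVP in the gas phase on path 1. Path 2 has an 80.5 kcal/mol barrier in electronic energy above the minimum at the reactant end of the path at B3LYP-D3(BJ)/def2-SVP in the gas phase on path 2.

The verdict: path 1 is favoured over path 2, of the paths computed.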